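The reaction as drawn is `FC(F)[C:7]#[N+:2][S-:1].C1COC([C:4]#[N:3])O1>>FC(F)[c:7]1[n:2][s:1][c:4](C2OCCO2)[n:3]1`. On one side a difluoromethyl group sits on C7, which is triple-bonded to N2, and N2 carries S1. On the other side a dioxolane ring sits on C4, which is triple-bonded to N3. Partner A is `FC(F)[C:7]#[N+:2][S-:1]`, which bears S1, N2 and C7, and partner B is `[N:3]#[C:4]C1OCCO1`, which bears N3 and C4.

As drawn, from left to right, this step is a 1,3-dipolar cycloaddition of a nitrile sulfide to a nitrile.

Two bonds have to form, C7-N3 and S1-C4, and they close a ring through S1, N2, C7, N3 and C4. C7-N2 and N3-C4 are triple bonds as drawn, and both end inside the new ring. The difluoromethyl group and the dioxolane ring stay outside it, on C7 and C4. What remains open is how far each new bond has come at the transition state, which way charge passes between the partners, and how high the climb is.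

Start with the distances. The optimised saddle point shows 2.15 Å for C7-N3 and 2.62 Å for S1-C4 at the transition state. The finished ring has C7-N3 at 1.37 Å at the product end of the path and S1-C4 at 1.74 Å.

How far has each new bond come in electronic terms? Here charges are IAO charges and bond orders are Wiberg bond orders in the IAO basis, at B3LYP-D3(BJ)/def2-SVP. C7-N3 has covered 19% of the way to its product bond order at the transition state, and S1-C4 has covered 20% of the way to its product bond order. At the transition state, S1-C4 and C7-N3 are about equally far along. The two drawn triple bonds stand at a C7-N2 bond order of 2.25 at the transition state and an N3-C4 bond order of 2.63. Where does this place the saddle point on the path? This is an early transition state, and the path has a single stage.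

Which partner gives electrons? The frontier orbitals are the place to look for a direction. The gap from the HOMO of partner A to the LUMO of partner B at B3LYP-D3(BJ)/def2-SVP, 6.8 eV, and the gap from the HOMO of partner B to the LUMO of partner A at B3LYP-D3(BJ)/def2-SVP, 6.6 eV, are about the same. The charges at the saddle point settle the matter: partner A has given up 0.07 e of charge at the transition state, and partner B has taken up 0.07 e of charge at the transition state. On the sulfur end, the calculation places -0.09 e on S1 at the reactant end of the path and 0.03 e on S1 at the transition state.

How high is the climb, and where does the step end? For the energies, energies are given in electronic energy at ωB97M-V/def2-TZVP//B3LYP-D3(BJ)/def2-SVP in the gas phase, unless something else is named, and a barrier is counted from the complex of the two partners. The calculation puts the step at a barrier of 13.0 kcal/mol in electronic energy above the complex of the two partners at ωB97M-V/def2-TZVP//B3LYP-D3(BJ)/def2-SVP in the gas phase. The path ends with a reaction energy of -56.8 kcal/mol in electronic energy between the minima at the two ends of the path at ωB97M-V/def2-TZVP//B3LYP-D3(BJ)/def2-SVP in the gas phase.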